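Take the two molecules as drawn and ask what sits on each reacting atom. In `COC(=O)C[N+:1](=[CH2:7])[O-:2]` the nitrogen N1 holds the formal positive charge and carries three neighbours: the methylene end C7, the oxygen O2 with its formal negative charge, and a methylene group that leads on to the methyl ester group. In `Fc1ccc([C:3]#[CH:9])cc1` a triple bond joins C3, which bears the fluorophenyl ring, to C9, which bears a hydrogen. The two ends of the triple bond differ, and C7 and O2 differ as well. Two pairings can therefore be drawn.

On the path named substituted carbon at carbon, C7 bonds to C3 and O2 bonds to C9: `COC(=O)C[N+:1](=[CH2:7])[O-:2].Fc1ccc([C:3]#[CH:9])cc1>>COC(=O)C[N:1]1[CH2:7][C:3](c2ccc(F)cc2)=[CH:9][O:2]1`. On the path named substituted carbon at oxygen, C7 bonds to C9 and O2 bonds to C3, and the product is `COC(=O)C[N:1]1[CH2:7][CH:9]=[C:3](c2ccc(F)cc2)[O:2]1`. Each product holds a five-membered ring of N1, C7, O2, C3 and C9. In the first ring C3 stands between C7 and C9; in the second it stands between C9 and O2. In both, C7-N1 drops to a single bond and C3-C9 drops to a double bond.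

What can the drawings leave open? Where does each path stand at its transition state, how high is each barrier, and does the calculation separate the two pairings?

The first of these needs a yardstick: bond orders are Wiberg bond orders in the IAO basis, at B3LYP-D3(BJ)/def2-SVP. Begin with the substituted carbon at carbon path, whose reacting atoms form a ring of five at the transition state. At that saddle point, C7-C3 stands at 31% of its change in bond order at the transition state of the substituted carbon at carbon path, and O2-C9 stands at 30% of its change in bond order. Is that pair of shares to be read as a tie? C7-C3 and O2-C9 are about equally far along at the transition state of the substituted carbon at carbon path, and the path has a synchronicity of 0.99 at the transition state of the substituted carbon at carbon path.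

The substituted carbon at oxygen path also has a ring of five reacting atoms at its transition state. There, C7-C9 stands at 34% of its change in bond order at the transition state of the substituted carbon at oxygen path, and O2-C3 stands at 23% of its change in bond order. This path has a synchronicity of 0.81 at the transition state of the substituted carbon at oxygen path. Where do these saddle points lie along their paths? The transition state is early in both paths.

Heights come next, and a height means nothing until its convention is stated. Energies are given in electronic energy at ωB97M-V/def2-TZVP//B3LYP-D3(BJ)/def2-SVP in the gas phase and a barrier is counted from the separated molecules, unless something else is named. For the two transition states, from the substituted carbon at carbon path to the substituted carbon at oxygen path the barrier in electronic energy above the separated molecules at ωB97M-V/def2-TZVP//B3LYP-D3(BJ)/def2-SVP in the gas phase goes down by 2.5 kcal/mol, from 11.9 kcal/mol to 9.4 kcal/mol. The substituted carbon at oxygen path is favoured over the substituted carbon at carbon path, of the paths computed.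

A sceptic now asks what separates the two saddle points. Do the forming bonds stand at different average shares? The mean share of their change in bond order that the two forming bonds have made at the transition state of the substituted carbon at carbon path, 31%, and that at the transition state of the substituted carbon at oxygen path, 29%, are about the same. And what of the balance between the two new bonds within each path? The synchronicity at the transition state of the substituted carbon at oxygen path, 0.81, is smaller than that at the transition state of the substituted carbon at carbon path, 0.99.

What about the two rings once they are made? The reaction energy in electronic energy between the separate, relaxed molecules of the two sides at ωB97M-V/def2-TZVP//B3LYP-D3(BJ)/def2-SVP in the gas phase on the substituted carbon at carbon path, -53.1 kcal/mol, is higher than that on the substituted carbon at oxygen path, -55.8 kcal/mol.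

One last question concerns the method behind the geometries. The barrier in electronic energy above the separated molecules at B3LYP-D3(BJ)/def2-SVP in the gas phase on the substituted carbon at oxygen path, 3.1 kcal/mol, is lower than that on the substituted carbon at carbon path, 6.1 kcal/mol.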